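`O=[S:6]1(=O)[CH2:5][CH:3]=[C:9](c2ncco2)[C@H:2]1c1ccccc1>>O=[S:6]=O.c1ccc(/[CH:2]=[C:9](\c2ncco2)[CH:3]=[CH2:5])cc1`

`O=[S:6]1(=O)[CH2:5][CH:3]=[C:9](C2CC2)[C@H:2]1c1ccccc1>>O=[S:6]=O.c1ccc(/[CH:2]=[C:9](\C2CC2)[CH:3]=[CH2:5])cc1`

Each of the two reactions drawn here, read from left to right, is a cheletropic loss of sulfur dioxide from a 3-sulfolene to a diene.

In the oxazol-2-yl member and the cyclopropyl member alike, the starting ring is the same: five atoms, one sulfur and four carbons, with two oxygens on the sulfur. Walking round it, S6 is bonded to the methylene carbon C5, C5 to C3, C3 by a double bond to C9, C9 to C2, and C2 back to S6. C2 is a stereocentre and carries a phenyl ring. The bond changes are also shared. C5-S6 and C2-S6 break in the same step, and the sulfur leaves with its two oxygens. No bond forms between atoms that were apart. In the carbon chain, C3-C9 drops to a single bond, while C5-C3 and C9-C2 each rise to a double bond. The one group that differs stands on C9. In the oxazol-2-yl member it is a five-membered ring of three carbons, one nitrogen and one oxygen, attached through the carbon between nitrogen and oxygen. In the cyclopropyl member it is a three-membered ring of carbons, attached through one of them. C9 has no bond to sulfur, and it stands next to C2, one of the two carbons that part from S6. The products are sulfur dioxide and a diene with the carbon chain C5, C3, C9, C2, which keeps the phenyl ring on C2 and the varied group on C9.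

One set of geometries, from the gas phase, serves both media; gaps of 1.0 kcal/mol or less are left uncalled; the kind of energy and the level stay the same throughout: electronic energy, at B3LYP-D3(BJ)/def2-SVP; the zero of both barriers is the reactant at its lowest located minimum.

For the oxazol-2-yl member the barrier in the gas phase is 18.3 kcal/mol, for the cyclopropyl member it is 16.9 kcal/mol: the cyclopropyl member has the lower one, by 1.4 kcal/mol.

The oxazol-2-yl member's barrier stands at 19.3 kcal/mol and the cyclopropyl member's at 17.8 kcal/mol in a conductor-like polarizable continuum model of toluene, a gap of 1.5 kcal/mol with the cyclopropyl member as the lower.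

From the gas phase to the conductor-like model of toluene the oxazol-2-yl member's barrier moves by +1.0 kcal/mol and the cyclopropyl member's by +0.9 kcal/mol; with its sign, as the cyclopropyl member's barrier less the oxazol-2-yl member's, the gap reads -1.4 kcal/mol and then -1.5 kcal/mol: a move of 0.1 kcal/mol.

Taking the counted pairs of the class together, 397 pairs of 293 reactions, a gap moves by 0.4 kcal/mol in the median where a barrier moves by 0.6 kcal/mol (sizes alone), and by 0.8 kcal/mol or less in eight pairs of ten; counted over the 225 pairs whose gap is called in the gas phase: the same order in the conductor-like model of toluene in 197, the other order in none, too close to call in 28; this pair is one of those counted.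

Turning to a further pair of the class, the gap in the gas phase carries over to the conductor-like model of toluene as it is, within 0.8 kcal/mol in eight cases of ten; a single barrier moves further, though by less than twice as much: 0.6 kcal/mol in the median against 0.4 kcal/mol; the 0.8 kcal/mol comes from the spread of the gaps' moves and holds nothing of the error of the continuum model.

The gap of this pair moves by 0.1 kcal/mol, which lies within the 0.8 kcal/mol of eight in ten; the pair's order holds: the cyclopropyl member has the lower barrier in the gas phase and in the conductor-like model of toluene.

How often such an estimate holds was counted on some computed cases of the class; for further cases it may hold less often.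

Outside that comparison, on the same geometries, the more reliable ωB97M-V/def2-TZVP gives gas-phase barriers of 32.2 kcal/mol for the oxazol-2-yl member and 30.7 kcal/mol for the cyclopropyl member.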